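`CC(C)OC[C:5]#[CH:6].C[BH:8]C`

I start with what is drawn. The terminal alkyne carbon C6 carries one hydrogen. The inner alkyne carbon C5 carries a methylene group, and that methylene leads through an ether oxygen to an isopropyl group. On the other partner, B8 carries two methyl groups and one hydrogen, H8.

I write the step down: `CC(C)OC[C:5]#[CH:6].C[BH:8]C>>CC(C)OC[C:5](=[CH2:6])[B:8](C)C`. I read off the changes. C5-B8 forms, C6-H8 forms and B8-H8 breaks, while C5-C6 goes from a triple bond to a double bond as drawn. The step drawn here, read from left to right, is a hydroboration of an alkyne by a free monomeric borane, boron and hydrogen adding to one side over four centres.

Now I ask how high the barrier is. The forecaster reasoned that the two methyl groups on boron would prefer the terminal carbon. It reasoned that this path should carry a somewhat higher barrier. It argued that the ether oxygen would draw density through the methylene and push the barrier up as well. I turn to the end of the step in the same way. The forecaster expected a boron-hydrogen bond and one pi bond to be traded for a carbon-boron bond and a carbon-hydrogen bond with a strong release of energy. It thought that conjugation of the vinyl-boron bond with the remaining double bond would help. It also reasoned that the branching at C5 should reduce the release slightly.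

I need energies now. The level is ωB97M-V/def2-TZVP//B3LYP-D3(BJ)/def2-SVP in the gas phase and the energies are given in electronic energy, unless something else is named; a barrier is counted from the separated molecules. I begin with the bare electronic energy, where the calculation gives a barrier in electronic energy above the separated molecules at ωB97M-V/def2-TZVP//B3LYP-D3(BJ)/def2-SVP in the gas phase that comes to 1.0 kcal/mol. The blind forecast of 11.0 kcal/mol for the barrier in electronic energy above the separated molecules at ωB97M-V/def2-TZVP//B3LYP-D3(BJ)/def2-SVP in the gas phase came out 10.0 kcal/mol too high. I change the zero once. The same saddle point carries a barrier in electronic energy above the complex of the two partners at ωB97M-V/def2-TZVP//B3LYP-D3(BJ)/def2-SVP in the gas phase that comes to 5.8 kcal/mol.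

Next I go through the kinds of energy, one at a time. Zero-point energy comes in, and I reach a barrier in electronic energy with zero-point energy above the separated molecules at ωB97M-V/def2-TZVP//B3LYP-D3(BJ)/def2-SVP in the gas phase that comes to 3.0 kcal/mol. Enthalpy is my next stop, with a barrier in enthalpy above the separated molecules at ωB97M-V/def2-TZVP//B3LYP-D3(BJ)/def2-SVP in the gas phase that comes to 2.2 kcal/mol. Then comes free energy, and I write down a barrier in free energy (harmonic, 1 atm) above the separated molecules at ωB97M-V/def2-TZVP//B3LYP-D3(BJ)/def2-SVP in the gas phase that comes to 14.4 kcal/mol.

The low modes are next. The treatment after Grimme places each vibration's entropy between that of a harmonic oscillator and that of a free rotor, closer to the rotor the softer the vibration, while zero-point energy and enthalpy stay harmonic. With it I get a barrier in free energy (low modes after Grimme, 1 atm) above the separated molecules at ωB97M-V/def2-TZVP//B3LYP-D3(BJ)/def2-SVP in the gas phase that comes to 15.4 kcal/mol.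

Last I change the standard state. The harmonic treatment now gives a barrier in free energy (harmonic, 1 M) above the separated molecules at ωB97M-V/def2-TZVP//B3LYP-D3(BJ)/def2-SVP in the gas phase that comes to 12.5 kcal/mol. The treatment after Grimme now gives a barrier in free energy (low modes after Grimme, 1 M) above the separated molecules at ωB97M-V/def2-TZVP//B3LYP-D3(BJ)/def2-SVP in the gas phase that comes to 13.5 kcal/mol.

That settles the barrier, so I follow the step to its end. I start with a -48.5 kcal/mol reaction energy in electronic energy between the minima at the two ends of the path at B3LYP-D3(BJ)/def2-SVP in the gas phase. I then note a -45.8 kcal/mol reaction energy in electronic energy between the minima at the two ends of the path at ωB97M-V/def2-TZVP//B3LYP-D3(BJ)/def2-SVP in the gas phase. I also find a -51.1 kcal/mol reaction energy in electronic energy between the separate, relaxed molecules of the two sides at ωB97M-V/def2-TZVP//B3LYP-D3(BJ)/def2-SVP in the gas phase. The blind forecast of -38.0 kcal/mol for the reaction energy in electronic energy between the separate, relaxed molecules of the two sides at ωB97M-V/def2-TZVP//B3LYP-D3(BJ)/def2-SVP in the gas phase came out 13.1 kcal/mol too high.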